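`CCC[C-:8]([C:2](C)=[CH2:7])[N+:1](C)=[CH2:3]`

Student: What happens to this ring closure when the propyl group on C8 is exchanged for a dimethoxymethyl group?

Tutor: Let us begin with what stays the same in both reactions, and draw them out. The propyl reaction is `CCC[C-:8]([C:2](C)=[CH2:7])[N+:1](C)=[CH2:3]>>CCC[C:8]1=[C:2](C)[CH2:7][CH2:3][N:1]1C`, and the dimethoxymethyl reaction is `COC(OC)[C-:8]([C:2](C)=[CH2:7])[N+:1](C)=[CH2:3]>>COC(OC)[C:8]1=[C:2](C)[CH2:7][CH2:3][N:1]1C`. Each reactant has the same core. N1 carries a formal positive charge, a methyl group and a double bond to the methylene carbon C3. Its neighbour C8 carries a formal negative charge and is bonded to C2, and C2 holds a methyl group and a double bond to the methylene carbon C7.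

Now read across the arrow. In both reactions one bond forms: C3-C7 closes. N1-C3 drops to a single bond, C2-C7 drops to a single bond, and C8-C2 rises to a double bond. Each product carries a five-membered ring with nitrogen in it.

What differs is the group on C8. C8 is neither end of the new bond. It stands two bonds from C3 by way of N1, and two bonds from C7 by way of C2, and its own bond to C2 is one of those that change. So the group sits close to the reacting atoms, without being on either end of the new bond.

That leaves four questions. How high is the barrier in each member? How long is the new bond at each transition state? What charge sits on its two ends there? And where does each step end?

Start with the energies. What follows is electronic energy at ωB97M-V/def2-TZVP on geometries from B3LYP-D3(BJ)/def2-SVP in the gas phase, with each barrier counted from the reactant at its lowest located minimum, wherever nothing else is named. For the barrier, from the dimethoxymethyl member to the propyl member the barrier in electronic energy above the reactant at its lowest located minimum at ωB97M-V/def2-TZVP//B3LYP-D3(BJ)/def2-SVP in the gas phase goes up by 1.1 kcal/mol, from 7.1 kcal/mol to 8.2 kcal/mol.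

Now the transition states. Bond orders are Wiberg bond orders in the IAO basis and charges are IAO charges, at B3LYP-D3(BJ)/def2-SVP. Turning to the new bond, C3-C7 at the transition state of the propyl member, 2.49 Å, is longer than that bond at the transition state of the dimethoxymethyl member, 2.44 Å. Placing each structure along its path, the transition state is early in both members. At the two ends of the new bond, the two members are about the same in the charge on C3 and the charge on C7, all at the transition state.

Then go on to the far end of the path, where the ring is complete in both members. For the step as a whole, the reaction energy in electronic energy between the reactant and the product, each at its lowest located minimum at ωB97M-V/def2-TZVP//B3LYP-D3(BJ)/def2-SVP in the gas phase for the propyl member, -51.8 kcal/mol, is lower than that for the dimethoxymethyl member, -49.6 kcal/mol.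

Finally, set the barrier we began with beside one other comparison: the barrier in electronic energy above the reactant at its lowest located minimum at B3LYP-D3(BJ)/def2-SVP in the gas phase for the propyl member, 8.8 kcal/mol, is higher than that for the dimethoxymethyl member, 7.5 kcal/mol.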